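Question: which bonds change in the step `C[C:4](=[CH2:6])[CH-:8][N+:7]#[C:1]c1ccc(C#N)cc1>>C[C:4]1=[CH:8][N:7]=[C:1](c2ccc(C#N)cc2)[CH2:6]1`, how high is its barrier, and what allowance belongs to a next step of its class?

The step drawn here, read from left to right, is a 1,5-electrocyclisation of a C-vinyl nitrile ylide.

C1-C6 has to be made, and no pair of atoms loses its bond altogether. C1-N7 is a triple bond in the reactant and a double bond in the product. C4-C6 drops to a single bond. C8-C4 rises to a double bond.

The reactant is an open chain that runs C1, N7, C8, C4, C6. N7 carries the formal positive charge and C8 the formal negative charge, and C8 bears one hydrogen. C1 bears a para-cyanophenyl group and no hydrogen. C4 bears a methyl group, and C6 is a methylene end.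

The new C1-C6 bond closes a five-membered ring that is uncharged as drawn. C1 now bears the para-cyanophenyl group and C6, and C6 is a ring methylene between C1 and C4.

Both barriers are electronic energies in the gas phase, counted from the reactant at its lowest located minimum, on geometries from B3LYP-D3(BJ)/def2-SVP.

At B3LYP/def2-SVP this step's barrier is 13.7 kcal/mol, at B3LYP-D3(BJ)/def2-SVP 12.6 kcal/mol: a move by -1.1 kcal/mol.

Its class, 145 steps computed alike, has a median of -1.1 kcal/mol for that change, with eight of ten from -2.5 kcal/mol to -0.3 kcal/mol: this step lies inside that span.

Here the allowance outweighs the class's median move, -1.1 kcal/mol; for a next step computed alike expect the barrier at B3LYP-D3(BJ)/def2-SVP within 1.4 kcal/mol of its barrier at B3LYP/def2-SVP plus the class's median: for eight of ten or more of the counted steps the allowance was enough.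

With no median added, this step's two barriers, 13.7 kcal/mol and 12.6 kcal/mol, are 1.1 kcal/mol apart; the sum with the median is 12.6 kcal/mol, 0.0 kcal/mol the distance left: within the allowance.

This step is one of the 145 steps counted.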